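Which bonds have to be made and broken in `C[BH-:5](C)[N+:8](C)=[CH2:3]>>C[B:5](C)[N:8](C)[CH3:3]`? H5-C3 has to be made, and B5-H5 has to be broken.

The step drawn here, read from left to right, is a hydride shift from boron to carbon in the Lewis adduct of a borane and an imine. The step starts from the Lewis adduct of the borane and the imine, and the B-N bond stays; the saddle point and the path are computed here for that adduct alone, in the gas phase.

What sits at the reacting atoms of the reactant? B5 bears two methyl groups, H5 and N8, and it has a formal negative charge. N8 bears one methyl group, B5 and a double bond to C3, and it has a formal positive charge. C3 is a methylene end with two hydrogens of its own.

What sits at those atoms in the product? B5 bears two methyl groups and N8, and it has no formal charge. C3, now holding the former H5, is a methyl group on N8, and N8 is neutral, with single bonds alone.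

What becomes of the carbon-nitrogen double bond? C3-N8 drops to a single bond in the same step.

A solvent model enters by single points alone, on the geometries optimised in the gas phase; barriers are heights above the reactant at its lowest located minimum; every barrier here is an electronic energy at B3LYP-D3(BJ)/def2-SVP. The barrier of this step is 28.3 kcal/mol in the gas phase, 29.8 kcal/mol in a conductor-like polarizable continuum model of toluene; that makes a shift of +1.5 kcal/mol. Among the steps counted for the class, 108 in all, the same change of medium shifts the barrier by +1.4 kcal/mol in the median, and by +1.0 kcal/mol to +1.8 kcal/mol in eight of ten; this step is one of the counted; it lies within that span. Where a further step of this class comes in, to get the barrier in the conductor-like model of toluene, add 1.4 kcal/mol to the one in the gas phase, the margin being 0.4 kcal/mol, the farthest that the span runs from its median; the margin is as wide as the shift scatters in the class and says nothing of a model's accuracy. With this step's own numbers the rule reads 28.3 kcal/mol plus 1.4 kcal/mol, or 29.7 kcal/mol; computed in the conductor-like model of toluene, the barrier is 29.8 kcal/mol, so that 0.1 kcal/mol lies between the two, inside the margin; the barrier in the gas phase, left as it is, lies 1.5 kcal/mol from the value computed in the conductor-like model of toluene.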